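`C=Cc1nc2c(ncn2Cc2ccccc2)[c:3]([Br:2])n1.[Cu:1]<-1(<-[NH](CC[NH]1C)C)[N:4]1C(=O)CCC1`

The organic partner is a bromopurine: Br2 sits on the ring carbon C3 of the pyrimidine ring, a vinyl group sits on the same ring, and a benzyl group sits on a nitrogen of the imidazole ring. It meets a copper complex, and the step reads `C=Cc1nc2c(ncn2Cc2ccccc2)[c:3]([Br:2])n1.[Cu:1]<-1(<-[NH](CC[NH]1C)C)[N:4]1C(=O)CCC1>>[Cu:1]<-1([N:4]2C(CCC2)=O)(<-[NH](CC[NH]1C)C)([c:3]1c2ncn(c2nc(C=C)n1)Cc1ccccc1)[Br:2]`. The source of the geometries and energies is OrbMol v2, a neural network potential. The two drawn molecules lie together as a single complex at the start. At the start the aryl halide lies beside the complex and is not bound to Cu1, so the barrier holds its whole approach.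

Now the metal. At the start Cu1 holds dimethylethylenediamine and a deprotonated pyrrolidinone. The diamine holds Cu1 through its two amine nitrogens, and the pyrrolidinone holds it through the ring nitrogen N4, which stands beside the carbonyl group. What happens here is the cleavage of an aryl-halogen bond at a neutral copper complex, an oxidative addition. As the drawing has it, Cu1-C3 and Cu1-Br2 form, and C3-Br2 breaks. The diamine and the pyrrolidinone stay on Cu1 throughout the drawing, and the vinyl and benzyl groups stay on the purine as onlookers.

The drawing leaves several matters open, and each can be put as a question. Which spin state does the copper centre take along the path? The complex was treated as a singlet at all three points. How far has the bond between C3 and Br2 stretched when the saddle point is reached? C3-Br2 moves from 1.90 Å at the outset to 2.31 Å at the top and to 2.92 Å at the finish. Have the aryl carbon and the bromine already settled on the metal by then? Cu1-C3 runs from 1.98 Å at the top to 1.90 Å at the finish, and Cu1-Br2 is 2.41 Å at the top and 2.37 Å at the finish. What shape does the core around Cu1 take as the bromine swings away from C3? The angle C3-Cu1-Br2 is 63° at the top and 85° at the finish, and the angle N4-Cu1-C3 passes from 89° at the top to 83° at the finish. Does the bond to the pyrrolidinone nitrogen take part in the change? Cu1-N4 is 1.95 Å at the top and 1.90 Å at the finish.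

The energies remain. OrbMol v2 approximates ωB97M-V/def2-TZVPD, and a small network trained at that level on like steps corrected its electronic energies. Zero-point energy is left out of the electronic energies. Barriers count from the first minimum, as gas-phase electronic energy. The path from the complex begins with a climb of 22.9 kcal/mol to the saddle point. The barrier starts from a single conformer and arrangement of the partners, and a lower one is not ruled out. The step ends 17.5 kcal/mol above its start. One nitrogen of the chelating ligand is held only loosely by copper once this step has ended.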